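I start with what is drawn. The hydrogen member is `C=[C:8]=[CH:1][CH:2]=[O:3]`, the hydroxy member is `C=[C:8]=[C:1](O)[CH:2]=[O:3]`. In both, an aldehyde hangs on an allene. C1 is bonded to C8 on one side and to C2 on the other. O3 sits at the end of the chain. The ring must close through a new bond, C8-O3. The products are `C=C1C=CO1` and `C=C1OC=C1O`, each a ring of four atoms with a methylene group outside it.

What is changed? Only the group on C1. C1 itself takes no new partner. It stands next to C8, the atom that does.

Now the expectation from the structures alone. The forecaster reasoned that the hydroxy group would stabilise the open aldehyde through an internal contact with O3 and, mistakenly, through conjugation with the carbonyl group, with which a hydroxy group on C1 is only cross-conjugated. It reasoned that this help would weaken as O3 turns toward C8. The forecaster argued that the hydroxy group would push electron density toward C8, and that C8 would then be a poorer target for the incoming oxygen. Negative character was expected to build on C1, where a lone-pair donor should be unwelcome. The forecaster expected the hydrogen member to have the lower barrier, by a definite gap.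

I need energies now, and energies are given in electronic energy at ωB97M-V/def2-TZVP//B3LYP-D3(BJ)/def2-SVP in the gas phase, unless something else is named, and a barrier is counted from the minimum at the reactant end of the path. The blind forecast that the hydrogen member would have the lower barrier holds: the barrier in electronic energy above the minimum at the reactant end of the path at ωB97M-V/def2-TZVP//B3LYP-D3(BJ)/def2-SVP in the gas phase for the hydrogen member, 39.8 kcal/mol, is lower than that for the hydroxy member, 41.1 kcal/mol. As to the size of the difference, the blind forecast of 3.0 kcal/mol for the gap by which the hydrogen member would lie below the other, both barriers taken in electronic energy above the minimum at the reactant end of the path at ωB97M-V/def2-TZVP//B3LYP-D3(BJ)/def2-SVP in the gas phase, came out 1.7 kcal/mol too large, which counts as a hit. I fix the effect of the one change: the barrier in electronic energy above the minimum at the reactant end of the path at ωB97M-V/def2-TZVP//B3LYP-D3(BJ)/def2-SVP in the gas phase of the hydroxy member lies 1.3 kcal/mol above that of the hydrogen member.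

Next I look at the saddle points. One convention comes in here: the bond orders are of Wiberg's kind, in the IAO basis, at B3LYP-D3(BJ)/def2-SVP. The bond to ask about is C8-O3. In the calculation, the share of its change in bond order that C8-O3 has made at the transition state of the hydrogen member, 47%, and that at the transition state of the hydroxy member, 48%, are about the same. For the position along the path, the transition state is central in both members.

Where does each step end? The computed end points say that the reaction energy in electronic energy between the minima at the two ends of the path at ωB97M-V/def2-TZVP//B3LYP-D3(BJ)/def2-SVP in the gas phase for the hydroxy member, 11.7 kcal/mol, is lower than that for the hydrogen member, 13.3 kcal/mol.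

I finish at the level of the geometries themselves. There I find a barrier for the hydrogen member of 40.4 kcal/mol in electronic energy above the minimum at the reactant end of the path at B3LYP-D3(BJ)/def2-SVP in the gas phase. Beside it stands a barrier for the hydroxy member of 41.4 kcal/mol in electronic energy above the minimum at the reactant end of the path at B3LYP-D3(BJ)/def2-SVP in the gas phase.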